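`CC(=O)[C:8](C)=[N+:4]=[N-:6].CC/[CH:9]=[N:2]/C`

Two bonds have to be made here, C8-C9 and N6-N2, and none is marked for breaking outright; you can trace all of it in the reaction as drawn: `CC(=O)[C:8](C)=[N+:4]=[N-:6].CC/[CH:9]=[N:2]/C>>CC[C@@H:9]1[C@:8](C)(C(C)=O)[N:4]=[N:6][N:2]1C`. C8-C9 joins a carbon to a carbon, and N6-N2 joins a nitrogen to a nitrogen. Now the bonds already there: C8-N4 drops to a single bond. C9-N2 drops to a single bond as well.

What does C8 carry? A methyl group and a carbonyl group, and it stands double-bonded to N4, the middle atom of the chain C8, N4, N6. N4 bears a formal positive charge and N6 a formal negative one. What about the other molecule? C9 holds an ethyl group and a hydrogen, and it is double-bonded to N2, which holds a methyl group.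

Now join the ends in your own notes: C8 bonds to C9, N6 bonds to N2, and the drawn product has a ring of five atoms, namely C8, N4, N6, N2 and C9. Count the neighbours of C8 in that ring compound: the methyl carbon, the carbonyl carbon, C9 and N4, four in all. C9 keeps its ethyl group and its hydrogen, and N2 keeps its methyl group. N4 and N6 stand double-bonded there, and the formal charges are gone.

As drawn, from left to right, this step is a 1,3-dipolar cycloaddition of a diazo compound to an imine.

In the calculation, the transition state has the carbonyl group on C8 s-trans, and the reacting atoms form a ring of five atoms. The path runs in one stage.

For the numbers, unless something else is named, an energy here is an electronic energy at B3LYP-D3(BJ)/def2-SVP in the gas phase and a barrier is counted from the complex of the two partners. Bond orders are Wiberg bond orders in the IAO basis and charges are IAO charges.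

Watch the pairs that must join, C8 with C9 and N6 with N2. 26% into the stretch of the path in which the bonds change, the electronic energy at B3LYP-D3(BJ)/def2-SVP in the gas phase stands at 25.2 kcal/mol above the complex of the two partners; C8-C9 is 2.31 Å long (bond order 0.21), N6-N2 is 2.23 Å long (0.17).

Where does the transition state lie? 45% of the stretch of the path in which the bonds change lies before the transition state.

And how far have the bond changes come at that point? Judged by how far the bond changes have come at the transition state, 41% on average (under 40% early, over 60% late), the transition state is central; the per cent of the stretch says where it lies on the way, which is another measure.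

How high is the barrier? The calculation gives a 29.3 kcal/mol barrier above the complex of the two partners, in electronic energy at B3LYP-D3(BJ)/def2-SVP in the gas phase. Beside it stands a 29.3 kcal/mol barrier above the complex of the two partners, in electronic energy at ωB97M-V/def2-TZVP//B3LYP-D3(BJ)/def2-SVP in the gas phase.

Now return to C8-C9 and N6-N2. 51% into the stretch of the path in which the bonds change, the electronic energy at B3LYP-D3(BJ)/def2-SVP in the gas phase stands at 28.7 kcal/mol above the complex of the two partners; C8-C9 is 2.02 Å long (bond order 0.55), N6-N2 is 1.98 Å long (0.49).

From the point at 51% of that stretch the energy has 37.6 kcal/mol yet to fall to the minimum at the product end of the path. The calculation has a reaction energy of -8.9 kcal/mol between the minima at the two ends of the path, in electronic energy at B3LYP-D3(BJ)/def2-SVP in the gas phase.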